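What could the forecaster see, and what not? It saw the drawn structures, the list of changing bonds, the method and the medium; it saw no energy, no length and no bond order. The starting molecule is `CC(C)(N[CH:9](C)C)[C:1](C)=[O:7]`, and the step turns it into `CC1(C)N[C:9](C)(C)[C:1]1(C)[OH:7]`. Read off the drawing, C9 carries H9 and two methyl groups and is joined to nitrogen. C1 is the carbonyl carbon, doubly bonded to O7. In the step C9-C1 forms, O7-H9 forms and C9-H9 breaks. The product contains a ring of four atoms, made of nitrogen and three carbons, and O7 ends as a hydroxyl oxygen on C1.

From these structures the forecaster reasoned, mistakenly, that H9 would have to bridge two atoms that are themselves becoming bonded; in fact H9 bridges C9 and O7, while C9 becomes bonded to C1. It thought that the acute angles of so short a loop should give poor overlap, and that the barrier should therefore be large. The forecaster argued that the nitrogen next to C9 would weaken the breaking bond to H9, and that the paired methyl groups would keep the reacting ends near each other. The forecaster judged that the small, heavily substituted ring of the product should cost energy, so that the saddle point should lie late. The forecaster pictured the bond from C9 to H9 as well stretched there, and it expected the new bond from O7 to H9 to be fairly short already.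

What must be known before any of this can be weighed? To begin with, the geometry of the saddle point, where the reacting atoms form a ring of four atoms. How long is the new bond to oxygen there? The optimised structure has O7-H9 measuring 1.30 Å at the transition state, set against O7-H9 measuring 0.96 Å at the product end of the path. The blind forecast of 1.30 Å for O7-H9 at the transition state came out exactly right, which counts as a hit. And the bond that is given up? It starts with C9-H9 measuring 1.10 Å at the reactant end of the path and the saddle point shows C9-H9 measuring 1.50 Å at the transition state. On this second length, the forecast of 1.40 Å for C9-H9 came out 0.10 Å too short, which counts as a hit. The ring-closing contact comes out with C9-C1 measuring 1.98 Å.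

Which motion carries the molecule over the top? The calculation finds a single imaginary frequency of 2025i cm-1; within that mode C9-H9 makes up 56% of the stretching of the three forming and breaking bonds in the imaginary mode, and O7-H9 makes up 43% of the stretching of the three forming and breaking bonds in the imaginary mode.

How high is the climb? A convention is needed: unless something else is named, an energy here is an electronic energy at M06-2X/def2-TZVP on geometries from B3LYP-D3(BJ)/def2-SVP in the gas phase, and a barrier is counted from the minimum at the reactant end of the path. The computed path has a barrier of 85.6 kcal/mol in electronic energy above the minimum at the reactant end of the path at M06-2X/def2-TZVP//B3LYP-D3(BJ)/def2-SVP in the gas phase. As to this height, the blind forecast of 60.0 kcal/mol for the barrier in electronic energy above the minimum at the reactant end of the path at M06-2X/def2-TZVP//B3LYP-D3(BJ)/def2-SVP in the gas phase came out 25.6 kcal/mol too low.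

How far have the bonds come at the top? One more convention applies: charges are IAO charges and bond orders are Wiberg bond orders in the IAO basis, at B3LYP-D3(BJ)/def2-SVP. By that count C9-H9 has made 78% of its change in bond order at the transition state, while C9-C1 has made 46% of its change in bond order. For the bond to oxygen, O7-H9 has made 32% of its change in bond order. On average the three forming and breaking bonds stand at 52% of their change in bond order. Regarding where the saddle point lies, the blind forecast that the transition state would be late does not hold: the saddle point is central.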